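Student: How high is the barrier for `[CH3:6][OH:3].FC(F)(F)[C:8](C1CCCC1)=[O:1]>>[CH2:6]=[O:3].FC(F)(F)[C@@H:8](C1CCCC1)[OH:1]`, and what does its transition state look like?

Tutor: On seeing the two structures, the forecaster pictured a cyclic arrangement of C6, H6, C8, O1, H3 and O3 with two hydrogens moving at once. The step drawn here, read from left to right, is an uncatalysed transfer of two hydrogens from an alcohol to a carbonyl group. Partner A is `[CH3:6][OH:3]`, which bears H6, O3, H3 and C6, and partner B is `[O:1]=[C:8](C1CCCC1)C(F)(F)F`, which bears O1 and C8. Now read the drawing with me. H6 sits on C6 and H3 sits on O3, and the carbonyl carbon C8 carries a trifluoromethyl group and a cyclopentyl ring. H6-C6 and O3-H3 break, and H6-C8 and H3-O1 form. C6-O3 rises to a double bond and C8-O1 drops to a single bond.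

Let us follow the forecaster's road to the barrier. The forecaster reasoned that this step would be costly without a metal or an acid to polarize the carbonyl group. It reasoned that H6 would have to leave a carbon with little electron density to spare. The forecaster argued that the trifluoromethyl group would pull electron density from the carbonyl group and make C8 much more electrophilic. The forecaster thought that partner A would be a poor hydride donor, because its carbonyl product would gain no special stabilization. The forecaster judged the barrier by weighing the intrinsic cost of the double transfer against the help from the trifluoromethyl group, with the entropic price of bringing two molecules together on top.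

The forecaster also thought about the geometry of the transition state. It reasoned that the shift of H3 between two oxygens would be more advanced than the shift of H6 between two carbons. H3-O1 should be the shorter of the two forming bonds, and H6-C8 should still be clearly stretched. The forecaster reasoned that a roughly thermoneutral step would put the transition state near the middle of the path.

Now to the calculation, and one convention for all that comes: unless the sentence names something else, read every energy as free energy (harmonic, 1 M) at ωB97M-V/def2-TZVP on geometries from B3LYP-D3(BJ)/def2-SVP in the gas phase and every barrier as measured from the separated molecules. The path runs in one stage, and its saddle point has a single imaginary frequency of 1476i cm-1. Between the two ends of the step stands a reaction energy of 1.6 kcal/mol between the separate, relaxed molecules of the two sides, in free energy (harmonic, 1 M) at ωB97M-V/def2-TZVP//B3LYP-D3(BJ)/def2-SVP in the gas phase.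

Let us approach your question by way of the saddle point itself. It lies at an 18.1 kcal/mol barrier above the separated molecules, in electronic energy at B3LYP-D3(BJ)/def2-SVP in the gas phase. Both molecules must deform to get there, and the electronic distortion energy of partner B at B3LYP-D3(BJ)/def2-SVP in the gas phase, 16.3 kcal/mol, is smaller than that of partner A, 46.2 kcal/mol. Against that cost stands an electronic interaction energy of -44.5 kcal/mol between the two distorted partners at the transition state at B3LYP-D3(BJ)/def2-SVP in the gas phase. The number you asked for is a 35.9 kcal/mol barrier above the separated molecules, in free energy (harmonic, 1 M) at ωB97M-V/def2-TZVP//B3LYP-D3(BJ)/def2-SVP in the gas phase. The blind forecast of 38.0 kcal/mol for the barrier in free energy (harmonic, 1 M) above the separated molecules at ωB97M-V/def2-TZVP//B3LYP-D3(BJ)/def2-SVP in the gas phase proved 2.1 kcal/mol too high.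

Your second question takes us to the geometry. For the new bond to carbon, the optimised structure has H6-C8 at 1.34 Å at the transition state; the forecast of 1.40 Å for H6-C8 proved 0.06 Å too long, which counts as a hit. At the oxygen end, the same structure has H3-O1 at 1.20 Å. The forecast of 1.20 Å for H3-O1 proved exactly right, which counts as a hit. The two bonds on partner A stand at H6-C6 at 1.35 Å and O3-H3 at 1.18 Å.

Lengths lead us on to bond orders, and here the bond orders are of Wiberg's kind, in the IAO basis and the charges are IAO charges, at B3LYP-D3(BJ)/def2-SVP. Among the forming bonds, the bond order of H6-C8 at the transition state, 0.46, and that of H3-O1, 0.42, are about the same. Among the breaking bonds, the bond order of H6-C6 at the transition state, 0.46, and that of O3-H3, 0.45, are about the same. The two carbon-oxygen bonds appear as C6-O3 with a bond order of 1.34 at the transition state and C8-O1 with a bond order of 1.30. Along the path H3-O1 and H6-C8 change together. The four forming and breaking bonds have made 51% of their change in bond order on average at the transition state, with a synchronicity of 0.99 at the transition state. At the transition state, H6-C8, H3-O1, H6-C6 and O3-H3 are about equally far along. On the position of this saddle point along the path, the blind forecast that the transition state would be central holds: this is a central transition state.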